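Take two molecules, the dipole `CC(=O)/[CH:8]=[N+:2](/C)[O-:9]` and the alkene `C[C:3](C1CC1)=[CH2:4]`, and ask in how many ways they can join. What do you see? In the dipole, C8 is double-bonded to N2, N2 carries a methyl group and the positive charge, O9 carries the negative charge, and C8 bears an acetyl group. In the alkene, C3 bears a methyl group and a cyclopropyl ring, and C4 is a methylene end. The two ends of the dipole are C8 and O9, and each alkene carbon takes one of them.

You can pair them in two ways. In one, the substituted carbon goes to carbon: `CC(=O)/[CH:8]=[N+:2](/C)[O-:9].C[C:3](C1CC1)=[CH2:4]>>CC(=O)[C@H:8]1[N:2](C)[O:9][CH2:4][C@@:3]1(C)C1CC1`. Here C8-C3 forms and O9-C4 forms. In the other, the substituted carbon goes to oxygen: `CC(=O)/[CH:8]=[N+:2](/C)[O-:9].C[C:3](C1CC1)=[CH2:4]>>CC(=O)[C@H:8]1[N:2](C)[O:9][C@:3](C)(C2CC2)[CH2:4]1`. Here C8-C4 forms and O9-C3 forms. Either way you get a ring of five atoms, holding N2, O9, C8 and both alkene carbons, and C8-N2 drops to a single bond, as does C3-C4.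

Each way comes in two forms, endo and exo, named by the methyl group on the alkene: in endo it points to the side of the dipole's middle atom, in exo away from it. That makes four paths from one pair of molecules: endo substituted carbon at carbon, exo substituted carbon at carbon, exo substituted carbon at oxygen and endo substituted carbon at oxygen. So what is open? Does the choice between carbon and oxygen change the barrier? Does the choice between endo and exo? And how far have the new bonds come at each transition state?

For that last question, fix the language: by bond order is meant the Wiberg bond order in the IAO basis, at B3LYP-D3(BJ)/def2-SVP. Start with the paths at carbon. The optimised structure has C8-C3 at 2.22 Å and O9-C4 at 1.99 Å at the transition state of the endo substituted carbon at carbon path, with a synchronicity of 0.95 at the transition state of the endo substituted carbon at carbon path. How far have the bonds come? The two forming bonds have made 43% of their change in bond order on average at the transition state of the endo substituted carbon at carbon path. The partner path shows C8-C3 at 2.22 Å and O9-C4 at 1.98 Å at the transition state of the exo substituted carbon at carbon path, with a synchronicity of 0.94 at the transition state of the exo substituted carbon at carbon path. The two forming bonds have made 43% of their change in bond order on average at the transition state of the exo substituted carbon at carbon path.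

Now go over to the paths at oxygen. The computed saddle point has C8-C4 at 2.14 Å and O9-C3 at 2.13 Å at the transition state of the exo substituted carbon at oxygen path, with a synchronicity of 0.93 at the transition state of the exo substituted carbon at oxygen path. The two forming bonds have made 39% of their change in bond order on average at the transition state of the exo substituted carbon at oxygen path. The remaining path shows C8-C4 at 2.15 Å and O9-C3 at 2.17 Å at the transition state of the endo substituted carbon at oxygen path, with a synchronicity of 0.91 at the transition state of the endo substituted carbon at oxygen path. The two forming bonds have made 38% of their change in bond order on average at the transition state of the endo substituted carbon at oxygen path.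

What do these structures come to in energy? For the numbers that come next, unless something else is named, barriers are counted from the separated molecules and given in electronic energy, in the gas phase, at ωB97M-V/def2-TZVP//B3LYP-D3(BJ)/def2-SVP. How high is each transition state, then? In rising order of the barrier in electronic energy above the separated molecules at ωB97M-V/def2-TZVP//B3LYP-D3(BJ)/def2-SVP in the gas phase: the exo substituted carbon at oxygen path, 12.0 kcal/mol, and the endo substituted carbon at oxygen path, 12.2 kcal/mol, about the same; the endo substituted carbon at carbon path, 16.8 kcal/mol, and the exo substituted carbon at carbon path, 16.8 kcal/mol, about the same.

Can you name a winner between the two paths at oxygen? The exo substituted carbon at oxygen path and the endo substituted carbon at oxygen path lie too close to name a winner. The gap itself is this: the barrier in electronic energy above the separated molecules at ωB97M-V/def2-TZVP//B3LYP-D3(BJ)/def2-SVP in the gas phase of the endo substituted carbon at oxygen path and that of the exo substituted carbon at oxygen path lie 0.2 kcal/mol apart, which counts as about the same. And how do the paths at carbon stand against them? The barrier in electronic energy above the separated molecules at ωB97M-V/def2-TZVP//B3LYP-D3(BJ)/def2-SVP in the gas phase of the endo substituted carbon at carbon path lies 4.8 kcal/mol above that of the exo substituted carbon at oxygen path. Likewise, the barrier in electronic energy above the separated molecules at ωB97M-V/def2-TZVP//B3LYP-D3(BJ)/def2-SVP in the gas phase of the exo substituted carbon at carbon path lies 4.8 kcal/mol above that of the exo substituted carbon at oxygen path.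

Where do the transition states stand along their paths? The transition state of the endo substituted carbon at carbon path is central, and the transition state of the exo substituted carbon at carbon path is central. At oxygen, the transition state of the exo substituted carbon at oxygen path is early, and the transition state of the endo substituted carbon at oxygen path is early. Which new bond has come further on the paths at carbon? O9-C4 and C8-C3 are about equally far along at the transition state of the endo substituted carbon at carbon path, and O9-C4 and C8-C3 are about equally far along at the transition state of the exo substituted carbon at carbon path.

Now the reaction energies. In rising order of the reaction energy in electronic energy between the separate, relaxed molecules of the two sides at ωB97M-V/def2-TZVP//B3LYP-D3(BJ)/def2-SVP in the gas phase: the endo substituted carbon at oxygen path, -34.8 kcal/mol, and the exo substituted carbon at oxygen path, -34.7 kcal/mol, about the same; the endo substituted carbon at carbon path, -29.9 kcal/mol, and the exo substituted carbon at carbon path, -29.9 kcal/mol, about the same. Does the reaction energy go along with the barrier here?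

Among the four paths, in every pair that differs in both, the lower barrier in electronic energy above the separated molecules at ωB97M-V/def2-TZVP//B3LYP-D3(BJ)/def2-SVP in the gas phase goes with the lower reaction energy between the separate, relaxed molecules of the two sides.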